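Which bonds have to be made and broken in `Clc1ccccc1[CH2:5][C:8]Cl>>Clc1ccccc1/[CH:5]=[CH:8]/Cl`, and what stands at the reacting atoms on either side of the arrow?

The bond H5-C8 has to be made and the bond H5-C5 has to be broken, while C5-C8 rises to a double bond. As drawn, from left to right, this step is a 1,2-shift of hydrogen in a singlet carbene.

The reactant is a benzene ring with two substituents on neighbouring ring carbons: a chlorine atom on one and a chain of two carbons, C5 and C8, on the other. C5 is a methylene carbon. It bears the ring, C8 and two hydrogen atoms, and one of these two hydrogens is H5. C8 is the carbene carbon and stands at the end of the chain. As drawn it bears two groups, C5 and a chlorine atom, and it carries no hydrogen. The bond C5-C8 is drawn single in the reactant. The two reacting carbons are direct neighbours, so H5 starts on one end of that bond and ends on the other.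

The chlorine atom on C8 stays bonded to C8, and the ring stays bonded to C5. The chlorine atom on the ring belongs to neither reacting carbon: two ring carbons separate it from C5. No bond inside the ring is among those that change. Reactant and product contain the same atoms, so one molecule gives one isomer.

The product is an alkene, and what is new in it are the bond H5-C8 and the double bond C5-C8. C5 now bears the ring, one hydrogen and C8, and C8 bears chlorine, the former H5 and C5. As drawn, the ring and the chlorine atom on C8 stand trans across the double bond.

In this class one molecule passes through the saddle point; level, geometries and harmonic frequencies: B3LYP-D3(BJ)/def2-SVP; an ideal gas, 298.15 K, 1 atm; barriers count from the reactant at its lowest located minimum.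

A Gibbs free energy of activation adds to the electronic barrier the changes in zero-point energy, thermal enthalpy and, times minus the temperature, entropy.

This reaction's barrier: 10.0 kcal/mol in electronic energy, 8.5 kcal/mol in free energy; the correction is -1.5 kcal/mol.

In the 117 reactions counted for this class the median correction is -1.6 kcal/mol, four in five from -2.6 kcal/mol to -0.8 kcal/mol; here it lies inside that range.

Among these reactions a correction of -1.6 kcal/mol brought the electronic barrier to the one in free energy, within a margin of 1.0 kcal/mol, in at least four cases in five.

What the median correction gives here, 8.4 kcal/mol, misses the computed 8.5 kcal/mol by 0.1 kcal/mol: inside the margin.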